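`COC(=O)[C:5]1=[CH:1][C@H:7]2[C@H](C)[C@@H](OC)[C@@H:8]1[O:9][C:4]2=O`

Note to self: the bonds to track are C7-C4 and C8-O9, and both stand in the left-hand structure of `COC(=O)[C:5]1=[CH:1][C@H:7]2[C@H](C)[C@@H](OC)[C@@H:8]1[O:9][C:4]2=O>>COC(=O)[C:5]1=[CH:8][C@H](OC)[C@@H](C)[CH:7]=[CH:1]1.O=[C:4]=[O:9]`.

The step drawn here, read from left to right, is a retro-Diels-Alder loss of carbon dioxide from the bicyclic adduct of a 2-pyrone and an alkene.

Left side first: one molecule, a bicyclic lactone. Its carbocycle has six members, and a bridge of two atoms, a carbonyl carbon and a ring oxygen, spans that ring. Now the labels. C7 and C8 are the bridgeheads. C7 is bonded to C1, C4, the carbon carrying the methyl group, and one hydrogen. C8 is bonded to C5, O9, the carbon carrying the methoxy group, and one hydrogen. The lactone bridge runs from C7 through C4 and O9 to C8, and C4 also has a doubly bonded oxygen of its own. The remaining bridge is C1 and C5, joined by a double bond; C1 has one hydrogen, and C5 has the methyl ester group.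

Right side: two separate molecules, a cyclohexadiene and carbon dioxide. C4, O9 and the other oxygen on C4 make up the carbon dioxide. C7-C4 breaks, and C8-O9 breaks. Neither product has a new bond between atoms that were unbonded on the left. C7-C1 rises to a double bond, and C5-C8 rises to a double bond. C1-C5 drops to a single bond, and O9-C4 rises to a double bond. In the diene, C7 and C8 are the end carbons, and C1 and C5 are the inner ones, which puts the ester on an inner carbon.

The geometries come from B3LYP-D3(BJ)/def2-SVP and stay the same at both levels; by reaction energy is meant the difference between the separate, relaxed molecules of the two sides; all energies are electronic energies in the gas phase.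

For this step the calculation gives a reaction energy of 0.4 kcal/mol at B3LYP-D3(BJ)/def2-SVP and of -6.4 kcal/mol at B3LYP-D3(BJ)/def2-TZVP; the shift is -6.8 kcal/mol; the two levels give the reaction energy opposite signs.

For this class (384 counted steps), shifts run from -7.5 kcal/mol to -6.2 kcal/mol in eight cases of ten, with a median of -6.7 kcal/mol; this step is among those counted and lies inside that span.

Given a further step of the class, take 6.7 kcal/mol off the value at B3LYP-D3(BJ)/def2-SVP, and the result estimates that step's reaction energy at B3LYP-D3(BJ)/def2-TZVP, with a margin of 0.8 kcal/mol, as far as that span reaches from the median; such a margin covers the move from one level to the other and says nothing of the error left at the second.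

On this step: 0.4 kcal/mol less 6.7 kcal/mol gives -6.3 kcal/mol; the value computed at B3LYP-D3(BJ)/def2-TZVP is -6.4 kcal/mol, a gap of 0.1 kcal/mol, inside the margin.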